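Where between reactant and product does the transition state of this ring closure lie, and how high is it?

Let us start from the drawing: `CC/[CH:5]=[C:4](\C)[C:1](=[OH+])[CH:2]=[CH2:7]>>CC[C@@H:5]1[CH2:7][CH+:2][C:1](O)=[C:4]1C`.

On the left stands an open-chain cation, with the positive charge drawn on the protonated oxygen at C1. C1 has two arms. On one side, C2 is joined to the terminal methylene carbon C7. On the other, C4 bears a methyl group and is joined to C5, which bears an ethyl group. The product on the right holds a five-membered ring, with a hydroxyl group on C1 and the positive charge drawn on C2.

The step drawn here, read from left to right, is a Nazarov cyclisation.

Comparing the two drawings, one bond forms: C7-C5 closes the ring. C7-C2 drops to a single bond, C4-C5 drops to a single bond, the bond from C1 to oxygen drops to a single bond, and C1-C4 rises to a double bond.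

Before we follow these bonds, note that the bond orders are of Wiberg's kind, in the IAO basis and the charges are IAO charges, at B3LYP-D3(BJ)/def2-SVP. Do the two ends of the new bond change their charges on the way to the saddle point? The calculation has a charge of -0.16 e on C7 at the reactant end of the path and a charge of -0.19 e on C7 at the transition state. At the other end it has a charge of 0.01 e on C5 at the reactant end of the path and a charge of -0.02 e on C5 at the transition state.

How long is the new bond at that point? The optimised structure has C7-C5 at 2.13 Å, against C7-C5 at 1.54 Å at the product end of the path.

And how far has it come in bond order? The saddle point holds C7-C5 with a bond order of 0.42 at the transition state, and C7-C5 has made 40% of its change in bond order. Along the chain, the same structure shows C7-C2 with a bond order of 1.44, C4-C5 with a bond order of 1.35 and C2-C1 with a bond order of 1.35.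

Now your first question, and whether the path pauses anywhere: this is an early transition state, and along the path the bonds change in one stage.

That leaves the height. For the energies, unless something else is named, an energy here is an electronic energy at ωB97M-V/def2-TZVP on geometries from B3LYP-D3(BJ)/def2-SVP in the gas phase, and a barrier is counted from the minimum at the reactant end of the path. The calculation gives a barrier of 14.2 kcal/mol in electronic energy above the minimum at the reactant end of the path at ωB97M-V/def2-TZVP//B3LYP-D3(BJ)/def2-SVP in the gas phase.

And where does the step end? The ring closure finishes with a reaction energy in electronic energy between the minima at the two ends of the path at ωB97M-V/def2-TZVP//B3LYP-D3(BJ)/def2-SVP in the gas phase that comes to -9.9 kcal/mol.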